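Acetoxy member: `CC(=O)O/[CH:8]=[CH:5]\[CH:3]=[CH:7]/[CH:6]=[CH2:4]>>CC(=O)O[C@H:8]1[CH2:4][CH:6]=[CH:7][CH:3]=[CH:5]1`. Acetyl member: `CC(=O)/[CH:8]=[CH:5]\[CH:3]=[CH:7]/[CH:6]=[CH2:4]>>CC(=O)[C@H:8]1[CH2:4][CH:6]=[CH:7][CH:3]=[CH:5]1`. The two reactions drawn here belong to one class: read from left to right, each is a 6 pi electrocyclic ring closure.

One swap separates the two structures: the group on C8. The acetoxy member has an acetoxy group there, joined to C8 through its single-bonded oxygen; the acetyl member has an acetyl group, joined through its carbonyl carbon. Everything else in the drawings is identical. Each reactant is an open hexatriene, an unbranched chain of six carbons running C8, C5, C3, C7, C6, C4, with a methylene at the C4 end. The bond changes are the same in both reactions. C4-C8 forms and joins the two chain ends. C5-C8, C7-C3 and C4-C6 each drop to a single bond. C3-C5 and C6-C7 each rise to a double bond. As drawn, no bond breaks outright. Note for later: the changed group sits directly on a reacting atom. C8 is one end of the new bond. Each product is a six-membered carbon ring, a cyclohexadiene. There C8 is a saturated ring carbon carrying the group and one hydrogen, drawn with a defined configuration and bonded to the new ring methylene C4 and to C5.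

Gaps of 1.0 kcal/mol or less are left uncalled; a barrier means, for both members, the height above the reactant at its lowest located minimum; every barrier below is an electronic energy at B3LYP-D3(BJ)/def2-SVP; one set of geometries, from the gas phase, serves both media. For the acetoxy member the barrier in the gas phase is 33.9 kcal/mol, for the acetyl member it is 29.9 kcal/mol; the acetyl member's is the lower by 4.0 kcal/mol. The barriers in a conductor-like polarizable continuum model of acetonitrile are 34.0 kcal/mol for the acetoxy member and 29.9 kcal/mol for the acetyl member; between the two lies a gap of 4.1 kcal/mol, the acetyl member being the lower. From the gas phase to the conductor-like model of acetonitrile the acetoxy member's barrier moves by +0.1 kcal/mol and the acetyl member's by 0.0 kcal/mol; taken as the acetyl member's barrier less the acetoxy member's, the gap is -4.0 kcal/mol in the gas phase and -4.1 kcal/mol in the conductor-like model of acetonitrile, a move of 0.1 kcal/mol. Taking the counted pairs of the class together, 108 pairs of 88 reactions, by size, the median move is 0.2 kcal/mol for a barrier and 0.2 kcal/mol for a gap, and eight gaps of ten move by 0.5 kcal/mol or less; of the 74 pairs whose gap is called in the gas phase, the order in the conductor-like model of acetonitrile is the same in 67, the reverse in none and too close to call in 7; the count takes in this pair too. For a further pair of this class, the gap in the gas phase carries over to the conductor-like model of acetonitrile as it is, within 0.5 kcal/mol in eight cases of ten; a barrier by itself moves by 0.2 kcal/mol in the median, no further than a gap (0.2 kcal/mol); the 0.5 kcal/mol comes from the spread of the gaps' moves and says nothing of the error of the continuum model. Here the gap moves by 0.1 kcal/mol, which is within the allowance of 0.5 kcal/mol; the acetyl member has the lower barrier in the gas phase and in the conductor-like model of acetonitrile alike: the order holds.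

How often such an estimate holds was counted on some computed cases of the class; for further cases it may hold less often.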